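Start with the groups on the reacting atoms, which you can read straight off the drawing: `N=[C:2]=[CH2:5].C[N:7](N)[C:9]#N>>[H]/N=[C:2](/[CH2:5][C:9]#N)[N:7](C)N`. The class of this step gathers steps that start from two molecules, drawn from a public data set and recomputed alike, in each of which, as here, a carbon-carbon bond forms, a carbon-nitrogen bond forms, a carbon-nitrogen bond breaks and a carbon-carbon double bond becomes a single bond. In the steps of one class the same bonds change and the same ones share an atom; the members have at most 10 non-hydrogen atoms.

What are you looking at? One partner is a cumulated chain of three heavy atoms. C2 stands in the middle, double-bonded on one side to a nitrogen that bears one hydrogen and on the other side to C5, a methylene end with two hydrogens. And the other partner? Its nitrogen N7 carries three groups: a methyl group, an amino group and a cyano group, whose carbon is C9. Which bonds change, then? C5-C9 forms, joining the methylene end to the cyano carbon, and N7-C2 forms, joining the substituted nitrogen to the central carbon of the chain. N7-C9 breaks, and C5-C2 drops to a single bond. At the saddle point C2, C5, C9 and N7 form a ring of four atoms. What is new in the product? C5 now bears the cyano group beside its two hydrogens, and C2 bears N7 with its methyl and amino groups, along with C5 and the nitrogen of the imine.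

The geometries come from B3LYP-D3(BJ)/def2-SVP; the barriers, electronic energies in the gas phase, count from the separated molecules. Between B3LYP/def2-SVP and B3LYP-D3(BJ)/def2-SVP this step's barrier moves by -6.0 kcal/mol: from 47.4 kcal/mol to 41.4 kcal/mol. Of its class 217 steps are computed alike: for them that move has a median of -7.1 kcal/mol, and eight of ten lie between -9.3 kcal/mol and -5.9 kcal/mol: this step lies inside that span. The barrier at B3LYP-D3(BJ)/def2-SVP of a next step computed alike is estimated by its barrier at B3LYP/def2-SVP with the class's median added, give or take 2.2 kcal/mol: the sum lay that near in eight of ten or more of the steps counted. This step's own two misses: 6.0 kcal/mol with nothing added, 1.1 kcal/mol with the median added (40.3 kcal/mol against 41.4 kcal/mol); the second is within the allowance. This step is itself among the 217 steps counted.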